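What could the forecaster see, and what was hidden? It had the drawn structures, the list of bonds that change, and the question; it had no number from any calculation. The reactant is `CC(=O)[C@@H]1[CH2:3][N:6]1[CH3:4]`, a three-membered ring of one nitrogen and two carbons. N6 carries the methyl carbon C4, and N6 is also bonded to the ring carbon C3. The acetyl group stands on the other ring carbon. In the step `CC(=O)[C@H]1[N:6]([CH3:4])[CH2:3]1>>CC(=O)[C@H]1[N+:6]([CH2-:4])=[CH:3]1.[H][H]` the bond C4-H4 breaks, the bond C3-H3 breaks, and the bond H4-H3 forms. The product `[CH2-:4][N+:6]1=[CH:3][C@H]1C(C)=O` is drawn with a positive charge on N6 and a negative charge on C4, beside `[H][H]`. The reacting atoms H4, C4, N6, C3 and H3 close a ring of five.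

What did the forecaster make of this? The forecaster reasoned that the drawn product would lie very high above the reactant. It reasoned that the negative carbon would have no group to steady it, and that the acetyl group could not spread either charge. The forecaster concluded that the saddle point should therefore come late on the path. It expected both bonds from carbon to hydrogen to be stretched a great deal there, and it expected the two hydrogens to be close to each other already. The barrier was expected to lie somewhat above the reaction energy that it had pictured.

What has to be known before anything else? The geometry of the saddle point. The calculation gives 0.89 Å for H4-H3 and 1.95 Å for C4-H4 and 1.73 Å for C3-H3 at the transition state. For scale, the path starts with C4-H4 at 1.11 Å at the reactant end of the path and C3-H3 at 1.10 Å, and it ends with H4-H3 at 0.76 Å at the product end of the path. Is this a true saddle point, and what moves in it? The calculation finds a single imaginary frequency of 673i cm-1; in that motion C4-H4 makes up 49% of the stretching of the three forming and breaking bonds in the imaginary mode, and C3-H3 makes up 43% of the stretching of the three forming and breaking bonds in the imaginary mode.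

How far have the bonds changed there? A convention is needed here: the charges are IAO charges and the bond orders are of Wiberg's kind, in the IAO basis. By that count, the three forming and breaking bonds have made 73% of their change in bond order on average at the transition state. The calculation also gives a bond order of 0.70 for H4-H3 and a bond order of 1.39 for C4-N6. As to the course of the path, the path has a single stage.

How high is the climb? The answer needs its own convention: unless something else is named, an energy here is an electronic energy at B3LYP-D3(BJ)/def2-SVP in the gas phase, and a barrier is counted from the minimum at the reactant end of the path. The calculation gives a reaction energy of 72.8 kcal/mol in electronic energy between the minima at the two ends of the path at B3LYP-D3(BJ)/def2-SVP in the gas phase. Does the height depend on the method? On that point, the same saddle point gives a barrier in electronic energy above the minimum at the reactant end of the path in the gas phase of 91.1 kcal/mol at M06-2X/def2-TZVP, 91.3 kcal/mol at ωB97M-V/def2-TZVP and 83.2 kcal/mol at B3LYP-D3(BJ)/def2-SVP.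

Now the guesses, one at a time. On the place of the saddle point: the blind forecast that the transition state would be late holds: the saddle point is late. On the two hydrogens: the blind forecast of 0.90 Å for H4-H3 at the transition state came out 0.01 Å too long, which counts as a hit. On the bond at the ring carbon: the forecast of 1.55 Å for C3-H3 came out 0.18 Å too short. On the height: the blind forecast of 112.0 kcal/mol for the barrier in electronic energy above the minimum at the reactant end of the path at B3LYP-D3(BJ)/def2-SVP in the gas phase came out 28.8 kcal/mol too high.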